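In `C1CC1[N+:2](=[CH2:8])[O-:6].O=C1OC[CH:5]=[CH:4]1>>O=C1OC[C@@H:5]2[O:6][N:2](C3CC3)[CH2:8][C@H:4]12`, the bonds to be made are C8-C4 and O6-C5. The step drawn here, read from left to right, is a 1,3-dipolar cycloaddition of a nitrone to an alkene. The left side holds two molecules. The nitrone carries a cyclopropyl group on N2, which bears a formal positive charge, is double-bonded to the methylene carbon C8 and is singly bonded to O6, which bears a formal negative charge. The alkene is a lactone, a ring of five atoms in which C4 and C5 are the two doubly bonded carbons, each with one hydrogen. C4 is attached to the carbonyl carbon of the ester group, and C5 to the ring methylene carbon, which in turn is attached to the ring oxygen. No bond breaks outright as drawn: C8-N2 drops to a single bond, and C4-C5 drops to a single bond. The right side holds one molecule, a bicycle. A new ring of five atoms, made up of O6, N2, C8, C4 and C5, shares C4-C5 with the lactone ring. The formal charges are gone, and N2 is neutral, with three single bonds, one of them to the cyclopropyl group. C4 and C5 are drawn as stereocentres. All energies are electronic energies in the gas phase; the geometries come from B3LYP-D3(BJ)/def2-SVP and stay the same at both levels; by reaction energy is meant the difference between the separate, relaxed molecules of the two sides. This step's reaction energy reads -25.0 kcal/mol at B3LYP/def2-SVP and -31.0 kcal/mol at B3LYP-D3(BJ)/def2-SVP, a shift of -6.0 kcal/mol. In this class, with 482 steps counted, the median shift is -7.4 kcal/mol and eight of ten fall between -9.0 kcal/mol and -6.1 kcal/mol; this step, one of those counted, lies over that span. With a further step of this class in hand, the estimate of the reaction energy at B3LYP-D3(BJ)/def2-SVP is the value at B3LYP/def2-SVP less 7.4 kcal/mol, with a margin of 1.6 kcal/mol, that span's farthest reach from its median; such a margin covers the move from one level to the other and says nothing of the error left at the second. This step by the rule: -25.0 kcal/mol less 7.4 kcal/mol comes to -32.4 kcal/mol, against -31.0 kcal/mol at B3LYP-D3(BJ)/def2-SVP, 1.4 kcal/mol away, inside the margin; a step beyond the span's end nearer the median can still lie inside the margin, which is the span's longer side.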